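The bonds to be made and broken are read from `CO/[CH:7]=[CH:2]/[CH2:6][B:8](OC)OC.FC[CH:1]=[O:9]>>CO[C@@H:7]([CH:2]=[CH2:6])[C@H:1](CF)[O:9][B:8](OC)OC`: C7-C1 and B8-O9 form, and C6-B8 breaks. The step drawn here, read from left to right, is an allylboration of an aldehyde. The left side holds two molecules. The first is a dimethyl boronate ester: B8 carries two methoxy groups and, through C6, a substituted allyl chain whose end C7 bears a third methoxy group. The double bond between C7 and C2 is drawn trans, with that methoxy group and C6 on opposite sides. The second molecule is fluoroacetaldehyde, with C1 as its carbonyl carbon, O9 as its carbonyl oxygen and a fluoromethyl group on C1. The right side holds one molecule, a borate ester in which B8 carries O9 and the two methoxy groups. C7-C2 drops to a single bond, C2-C6 rises to a double bond and O9-C1 drops to a single bond. C2 and C6 make up a terminal vinyl group on C7, and the new bond C7-C1 joins two stereocentres: C7 with its methoxy group, C1 with its fluoromethyl group and O9. The atoms C7, C2, C6, B8, O9 and C1 lie on one cycle of six atoms, linked by the bonds that change. For both reaction energies the reactant side's energy is taken off the product side's: a difference between the separate, relaxed molecules of the two sides; a single level serves throughout, B3LYP-D3(BJ)/def2-SVP in the gas phase, for geometries and harmonic frequencies too; the class is one in which two molecules become one; 298.15 K, every species an ideal gas at 1 atm. The correction of this step is +15.6 kcal/mol: its reaction energy is -45.4 kcal/mol in electronic energy and -29.8 kcal/mol in free energy. +12.1 kcal/mol is the entropy term by itself: two freely moving molecules have become one, which trades translation and rotation for vibration; zero-point energy and thermal enthalpy make up the other +3.5 kcal/mol of the correction. For the 22,021 computed steps of whatever class in which two molecules become one, the largest with 28 non-hydrogen atoms, the median of the corrections is +18.1 kcal/mol and four in five fall between +16.1 kcal/mol and +19.7 kcal/mol; for a similar step of a class not counted here: add 18.1 kcal/mol to its electronic reaction energy; margin 2.0 kcal/mol. The margin is too narrow for some kinds of joining, though, whose correction is only about 15 kcal/mol. Counting this class alone, 98 steps give a median correction of +16.9 kcal/mol, four in five between +15.9 kcal/mol and +18.5 kcal/mol; the step told here stands under that range. The reaction energy in free energy of a further step of this class is estimated by its electronic reaction energy plus 16.9 kcal/mol, the margin being 1.6 kcal/mol, as far as that range reaches from the median; neither margin says how accurate a reaction energy is at this level: each measures the spread of the correction. On this step, by the count of molecules alone, -45.4 kcal/mol plus 18.1 kcal/mol gives -27.3 kcal/mol, 2.5 kcal/mol from the computed -29.8 kcal/mol: outside the count's margin of 2.0 kcal/mol. The class's rule, worked likewise: -45.4 kcal/mol plus 16.9 kcal/mol gives -28.5 kcal/mol, 1.3 kcal/mol from the computed -29.8 kcal/mol, inside the class's margin of 1.6 kcal/mol; of the two the class's rule lands nearer; a step beyond the end of the class's range that lies nearer the median can still lie inside the class's margin, which is that range's longer side.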